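The bonds to be made in `C[C:2]1=[N+:5]([O-:3])CCC1.C/[CH:7]=[CH:4]\CC#N>>C[C@:2]12CCC[N:5]1[O:3][C@H:4](CC#N)[C@@H:7]2C` are C2-C7 and O3-C4. In the same step C2-N5 drops to a single bond, and C7-C4 drops to a single bond. On the left, C2 carries a methyl group and belongs to a five-membered ring with N5, which holds the positive formal charge and is bonded to O3, which holds the negative one. In the other molecule, C7 carries a methyl group and C4 carries a methylene bearing the cyano group. On the right, C2, N5, O3, C4 and C7 form a new five-membered ring, and it shares C2-N5 with the ring that was already there.

The step drawn here, read from left to right, is a 1,3-dipolar cycloaddition of a nitrone to an alkene.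

The saddle point, which has the exo shape, and the minima on both sides were optimised at B3LYP-D3(BJ)/def2-SVP. Every other level in this discussion is a single-point calculation on those optimised structures. Two matters are open. How high is the barrier of this step, and how far does that number differ from level to level? And what becomes of the reaction energy across the same levels?

Unless the sentence names something else, read every energy as electronic energy at B3LYP-D3(BJ)/def2-SVP in the gas phase and every barrier as measured from the separated molecules.

The shifts come first, and the basis set is the place to begin. Here, from B3LYP-D3(BJ)/def2-SVP to B3LYP-D3(BJ)/6-31G(d)//B3LYP-D3(BJ)/def2-SVP the barrier, counted from the separated molecules, moves by 0.2 kcal/mol: the two values count as about the same; both barriers are in electronic energy in the gas phase. The next two levels leave out the dispersion term, one with each basis set. With the basis set of the optimisation, from B3LYP-D3(BJ)/def2-SVP to B3LYP/def2-SVP//B3LYP-D3(BJ)/def2-SVP the barrier, counted from the separated molecules, rises by 11.2 kcal/mol; both barriers are in electronic energy in the gas phase. With the other basis set, from B3LYP-D3(BJ)/def2-SVP to B3LYP/6-31G(d)//B3LYP-D3(BJ)/def2-SVP the barrier, counted from the separated molecules, rises by 11.4 kcal/mol (this shift includes the effect of dropping the dispersion correction); both barriers are in electronic energy in the gas phase. Two further functionals remain, each with a basis set of its own. For the first of these, from B3LYP-D3(BJ)/def2-SVP to M06-2X/6-311+G(d,p)//B3LYP-D3(BJ)/def2-SVP the barrier, counted from the separated molecules, rises by 2.9 kcal/mol; both barriers are in electronic energy in the gas phase. For the second, from B3LYP-D3(BJ)/def2-SVP to PBE0-D3(BJ)/def2-TZVP//B3LYP-D3(BJ)/def2-SVP the barrier, counted from the separated molecules, rises by 3.9 kcal/mol; both barriers are in electronic energy in the gas phase.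

Now the barriers themselves, level by level. The starting point for this saddle point is a barrier that comes to 9.1 kcal/mol in electronic energy above the separated molecules at B3LYP-D3(BJ)/def2-SVP in the gas phase. The change of basis set gives a barrier that comes to 9.3 kcal/mol in electronic energy above the separated molecules at B3LYP-D3(BJ)/6-31G(d)//B3LYP-D3(BJ)/def2-SVP in the gas phase. The two levels that leave out the dispersion term give a barrier that comes to 20.3 kcal/mol in electronic energy above the separated molecules at B3LYP/def2-SVP//B3LYP-D3(BJ)/def2-SVP in the gas phase, and then a barrier that comes to 20.5 kcal/mol in electronic energy above the separated molecules at B3LYP/6-31G(d)//B3LYP-D3(BJ)/def2-SVP in the gas phase. The calculation with the third functional arrives at a barrier that comes to 12.0 kcal/mol in electronic energy above the separated molecules at M06-2X/6-311+G(d,p)//B3LYP-D3(BJ)/def2-SVP in the gas phase. The fourth functional closes the series with a barrier that comes to 13.0 kcal/mol in electronic energy above the separated molecules at PBE0-D3(BJ)/def2-TZVP//B3LYP-D3(BJ)/def2-SVP in the gas phase.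

The reaction energies take the same order. The step as drawn starts this series with a -25.3 kcal/mol reaction energy in electronic energy between the separate, relaxed molecules of the two sides at B3LYP-D3(BJ)/def2-SVP in the gas phase. Beside it stands a -26.6 kcal/mol reaction energy in electronic energy between the separate, relaxed molecules of the two sides at B3LYP-D3(BJ)/6-31G(d)//B3LYP-D3(BJ)/def2-SVP in the gas phase. The next entry is a -15.1 kcal/mol reaction energy in electronic energy between the separate, relaxed molecules of the two sides at B3LYP/def2-SVP//B3LYP-D3(BJ)/def2-SVP in the gas phase, and the one after it is a -16.5 kcal/mol reaction energy in electronic energy between the separate, relaxed molecules of the two sides at B3LYP/6-31G(d)//B3LYP-D3(BJ)/def2-SVP in the gas phase. The third functional brings a -31.4 kcal/mol reaction energy in electronic energy between the separate, relaxed molecules of the two sides at M06-2X/6-311+G(d,p)//B3LYP-D3(BJ)/def2-SVP in the gas phase. The series ends with a -26.0 kcal/mol reaction energy in electronic energy between the separate, relaxed molecules of the two sides at PBE0-D3(BJ)/def2-TZVP//B3LYP-D3(BJ)/def2-SVP in the gas phase.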